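A: Across this step every bond stays in place, and one drawing serves for both ends: `c1c(-c2n[nH]nn2)c(-c2ccc(cc2)Cn2[c:4]([C:9](OC)=[O:3])[c:6]([n:10]c2CCC)-[n:5]2[c:1](cc[c:2]2[CH3:8])[CH3:7])ccc1`.

B: Both energies and geometries were produced by the neural network potential OrbMol v2.

A: Then read it with me. N5-C6 joins a pyrrole ring to an imidazole ring, both five-membered, and the pyrrole ring is attached through its nitrogen.

B: The imidazole ring carries a propyl chain on the carbon between its nitrogens, a benzyl group on the other nitrogen, and a methyl ester on C4. That benzyl group leads on to a second benzene ring and then a five-membered tetrazole ring, all of it away from N5-C6.

A: The step is the passage of two joined aromatic rings through a common plane.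

B: What sits on either side of that bond?

A: Around N5-C6, C1 bears a methyl group, C2 bears a methyl group, N10 is bare and C4 bears an acyl carbon.

B: Four neighbours, then, and the pyrrole ring has to carry its pair past the other pair. Which one meets which?

A: At the top of the barrier C2 faces N10 and C1 faces C4.

B: How far do the ring planes swing, and does the bond between them change in length along the way?

A: In the starting form the angle between the two ring planes is about 85°, at the top of the barrier 16°, in the final form about 80°. N5-C6 is 1.40 Å in the starting form, 1.41 Å at the top of the barrier and 1.40 Å in the final form.

B: What does the torsion read at that point?

A: At the top of the barrier the torsion angle C2-N5-C6-C4 comes to 159°.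

B: Which atoms meet as the rings go by?

A: Where C2 passes N10, the nearest approach is H8···N10 at 2.52 Å. At the top of the barrier, where C1 meets C4, H7···O3 is down to 2.25 Å.

B: O3 belongs to the ester carbonyl. Does that group stay put, or does it move with the rings?

A: A turn about C4-C9 comes with the motion.

B: Where do the energies come from?

A: The potential aims to copy ωB97M-V in def2-TZVPD.

B: And on what footing are they given?

A: Gas-phase electronic energy is meant, measured from the starting minimum. The rotation crosses a 19.5 kcal/mol barrier. The path started from one starting conformer.

B: And the end of the step?

A: The end lies at 0.0 kcal/mol against the start, which counts as level.

B: Does the other sense of turning need its own path?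

A: A turn in the opposite sense is equivalent in the drawing, as one ring is symmetric about the axis, and was not computed.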